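`C[C@H:2]1[C:8](F)=[CH:3][CH2:9][S:1]1(=O)=O>>C/[CH:2]=[C:8](/F)[CH:3]=[CH2:9].O=[S:1]=O`

`C[C@@H:2]1[C:8](Cl)=[CH:3][CH2:9][S:1]1(=O)=O>>C/[CH:2]=[C:8](/Cl)[CH:3]=[CH2:9].O=[S:1]=O`

Each of the two reactions drawn here, read from left to right, is a cheletropic loss of sulfur dioxide from a 3-sulfolene to a diene.

The fluoro member and the chloro member are built on the same frame: a five-membered ring of four carbons and one sulfur, the sulfur carrying two oxygens, with one ring double bond and one methyl group. S1 is bonded to C2, which bears the methyl group, and to the methylene carbon C9; C8 and C3, joined by the double bond, link C2 to C9. In both members two bonds break, C2-S1 and C9-S1. C2-C8 rises to a double bond, C3-C9 rises to a double bond, and C8-C3 drops to a single bond. The one change is the group on C8: fluorine in the fluoro member, chlorine in the chloro member. C8 has no bond to sulfur; it stands next to C2, whose bond to S1 breaks. The products are sulfur dioxide and a diene carrying that halogen on C8 and the methyl group on C2.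

One set of geometries, from B3LYP-D3(BJ)/def2-SVP, serves both kinds of energy, and the harmonic frequencies come from there too; which barrier is the lower is said only for gaps over 1.0 kcal/mol; for either member a barrier is the height above the reactant at its lowest located minimum; the level B3LYP-D3(BJ)/def2-SVP and the gas phase apply to every barrier here; 298.15 K and 1 atm, ideal gas, are the conditions of the free energies.

The fluoro member's barrier stands at 22.4 kcal/mol and the chloro member's at 23.5 kcal/mol in electronic energy: the fluoro member has the lower barrier, by 1.1 kcal/mol.

In free energy one finds a barrier of 19.8 kcal/mol for the fluoro member and of 20.9 kcal/mol for the chloro member; between the two lies a gap of 1.1 kcal/mol, the fluoro member being the lower.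

The barriers move by -2.6 kcal/mol for the fluoro member and by -2.6 kcal/mol for the chloro member between electronic energy and free energy; the gap, the chloro member's barrier less the fluoro member's, stays at +1.1 kcal/mol: unchanged to the tenth.

Over 397 counted pairs, made of 293 reactions of this class, the median size of a barrier's move is 2.5 kcal/mol, that of a gap's move 0.4 kcal/mol; 1.2 kcal/mol or less is the move of eight gaps in ten; of the 225 pairs whose gap is called in electronic energy, the order in free energy is the same in 179, the reverse in none and too close to call in 46; the count takes in this pair too.

When a further pair of the class is taken up, the gap in electronic energy carries over to free energy as it is, within 1.2 kcal/mol in eight cases of ten; a single barrier is another matter: its median move, 2.5 kcal/mol, is at least twice the gap's, 0.4 kcal/mol; these numbers are on the change of the kind of energy alone, not on how true the harmonic treatment is.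

For this pair the gap's move is 0.0 kcal/mol: within the 1.2 kcal/mol that covers eight cases of ten; the fluoro member has the lower barrier in electronic energy and in free energy alike: the order holds.

How often such an estimate holds was counted on some computed cases of the class; for further cases it may hold less often.

With the geometries unchanged, a better level, ωB97M-V/def2-TZVP, gives electronic barriers of 37.0 kcal/mol for the fluoro member and 38.3 kcal/mol for the chloro member.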